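`CC(C)[C:8]([C:3](C)=[C:2](C)[CH3:1])=[O:6]`

The question is what the exchange of one group on the carbonyl carbon C8, isopropyl against cyano, does to the barrier of a hydrogen shift and to its transition state.

The two reactants are `CC(C)[C:8]([C:3](C)=[C:2](C)[CH3:1])=[O:6]`, the isopropyl member, and `C[C:2]([CH3:1])=[C:3](C)[C:8](C#N)=[O:6]`, the cyano member. In both, C8 is double-bonded to O6 and single-bonded to C3. C3 carries a methyl group and is double-bonded to C2, and C2 carries a further methyl group and the methyl carbon C1, which bears H1. The two members differ only in the third group on C8. That group sits next to O6, the atom that receives H1.

The step as drawn for the isopropyl member is `CC(C)[C:8]([C:3](C)=[C:2](C)[CH3:1])=[O:6]>>CC(C)/[C:8](=[C:3](\C)[C:2](C)=[CH2:1])[OH:6]`. H1-O6 forms and H1-C1 breaks. C1-C2 rises to a double bond, C2-C3 drops to a single bond, C3-C8 rises to a double bond and C8-O6 drops to a single bond. The cyano member changes the same bonds.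

The forecaster reasoned that the group on C8 would be pushed toward the methyl on C3 on the way to the cyclic transition state. It expected the linear cyano group to find room there at almost no cost. It reasoned that the branched isopropyl group would collide with that methyl and would pay a twisting penalty. The forecaster argued that the cyano group would draw electron density from the carbonyl and would make the step less uphill. It expected the transition state to be lowered in proportion. The forecaster concluded that the cyano member would have the lower barrier, and it guessed a size for the gap.

Energies are given in electronic energy at ωB97M-V/def2-TZVP//B3LYP-D3(BJ)/def2-SVP in the gas phase and a barrier is counted from the reactant at its lowest located minimum, unless something else is named. On the direction of the effect, the blind forecast that the cyano member would have the lower barrier holds: the barrier in electronic energy above the reactant at its lowest located minimum at ωB97M-V/def2-TZVP//B3LYP-D3(BJ)/def2-SVP in the gas phase for the cyano member, 28.5 kcal/mol, is lower than that for the isopropyl member, 29.6 kcal/mol. The blind forecast of 3.0 kcal/mol for the gap by which the cyano member would lie below the other, both barriers taken in electronic energy above the reactant at its lowest located minimum at ωB97M-V/def2-TZVP//B3LYP-D3(BJ)/def2-SVP in the gas phase, came out 1.9 kcal/mol too large, which counts as a hit.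

For the exchange of the isopropyl group for the cyano group on C8, the barrier in electronic energy above the reactant at its lowest located minimum at ωB97M-V/def2-TZVP//B3LYP-D3(BJ)/def2-SVP in the gas phase of the cyano member lies 1.1 kcal/mol below that of the isopropyl member.

Next come the two transition states. The bond orders are of Wiberg's kind, in the IAO basis and the charges are IAO charges, at B3LYP-D3(BJ)/def2-SVP. The changed group stands next to O6. The bond to ask about is H1-O6, then H1-C1. For the transfer of H1, H1-C1 and H1-O6 are about equally far along at the transition state of the isopropyl member, and H1-C1 and H1-O6 are about equally far along at the transition state of the cyano member. As for its place between reactant and product, the transition state is central in both members. The two members are about the same in the mean share of their change in bond order that the two forming and breaking bonds have made, the charge on H1 and the synchronicity, all at the transition state.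

Now the charges on the two atoms between which H1 moves. The isopropyl member has a charge of -0.46 e on C1 at the transition state of the isopropyl member and a charge of -0.44 e on O6. The cyano member has a charge of -0.44 e on C1 at the transition state of the cyano member and a charge of -0.42 e on O6.

Then the product: the reaction energy in electronic energy between the reactant and the product, each at its lowest located minimum at ωB97M-V/def2-TZVP//B3LYP-D3(BJ)/def2-SVP in the gas phase for the isopropyl member, 9.9 kcal/mol, is higher than that for the cyano member, 5.8 kcal/mol.

Set side by side once more, the barrier in electronic energy above the reactant at its lowest located minimum at B3LYP-D3(BJ)/def2-SVP in the gas phase for the isopropyl member, 26.1 kcal/mol, and that for the cyano member, 25.3 kcal/mol, are about the same.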